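I start with what is drawn. The reactant is `[H]/[N:2]=[C:9]1\[O:4][CH2:7][CH2:6][CH2:3]1`, a ring of five atoms. C9 sits in that ring between O4 and C3 and carries the imine nitrogen N2 outside it. N2 bears one hydrogen. C3, C6 and C7 are plain methylene groups, and C7 is bonded to O4. The products are `[CH2:7]=[CH2:6]` and `[NH:2]1[C:9](=[O:4])[CH2:3]1`.

Now the bonds. C3-C6 breaks. C7-O4 breaks. That frees C6 and C7 as a two-carbon piece, and C6-C7 rises to a double bond. N2-C3 forms, so a ring of three atoms closes from N2, C9 and C3. C9-O4 rises to a double bond and N2-C9 drops to a single bond. The reacting atoms form a ring of six at the transition state.

What would one expect from the structures alone? The forecaster reasoned that nothing on the methylene carbons would help the fragmentation. It reasoned that the reactant should be a comfortable minimum and that the three-membered product ring should be costly. It therefore expected a very high barrier and a late transition state. On timing, the forecaster thought that C3-C6 would loosen ahead of the ring closure, since it stands next to the imine carbon. The forecaster held that N2-C3 could form only once C3 was essentially free. It thus expected bond breaking and then closure, a profile in two stages.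

I walk the path now. Two conventions before any number: what follows is electronic energy at B3LYP-D3(BJ)/def2-SVP in the gas phase wherever nothing else is named, with each barrier counted from the minimum at the reactant end of the path, and charges are IAO charges and bond orders are Wiberg bond orders in the IAO basis.

I stop on the way up and look at the two ring bonds and at the gap between N2 and C3. 26% into the stretch of the path in which the bonds change, the electronic energy at B3LYP-D3(BJ)/def2-SVP in the gas phase stands at 53.0 kcal/mol above the minimum at the reactant end of the path; N2-C3 is 2.36 Å long (bond order 0.03), C3-C6 is 1.63 Å long (0.93), C7-O4 is 2.16 Å long (0.66).

How high is the top? The calculation gives an 87.3 kcal/mol barrier in electronic energy above the minimum at the reactant end of the path at B3LYP-D3(BJ)/def2-SVP in the gas phase. With the second functional on the same geometry it gives a 92.6 kcal/mol barrier in electronic energy above the minimum at the reactant end of the path at ωB97M-V/def2-TZVP//B3LYP-D3(BJ)/def2-SVP in the gas phase. On the height, the blind forecast of 65.0 kcal/mol for the barrier in electronic energy above the minimum at the reactant end of the path at B3LYP-D3(BJ)/def2-SVP in the gas phase came out 22.3 kcal/mol too low.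

Where on the path does that top stand? Here the transition state comes at 66% of the stretch of the path in which the bonds change. On its position, the blind forecast that the transition state would be late holds: judged by how far the bond changes have come, the transition state is late.

Next I look just past the top, again at the same three bonds. 75% into the stretch of the path in which the bonds change, the electronic energy at B3LYP-D3(BJ)/def2-SVP in the gas phase stands at 86.0 kcal/mol above the minimum at the reactant end of the path; N2-C3 is 1.98 Å long (bond order 0.54), C3-C6 is 2.30 Å long (0.20), C7-O4 is 2.52 Å long (0.07).

Do the bonds change one after the other? For the carbon-oxygen bond and the new ring bond the calculation is clear: along the path C7-O4 changes before N2-C3. On the sequence: the blind forecast that C3-C6 would change before N2-C3 along the path has the numbers leaning its way: the bond orders put C3-C6 ahead, though not by enough on every measure for a firm call.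

One question is left, the shape of the profile. There the forecast that the path would run in two stages does not hold: the path has a single stage.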